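What barrier does the step `C[C:6](C)=[C:1](N)[CH3:5].[O:9]=[CH2:3]>>C[C:6]1(C)[C:1](N)([CH2:3][OH:9])[CH2:5]1` have, and how far does that number differ from one level of theory to the next?

The ring in which the bonds change has six atoms at the saddle point: C1, C3, O9, H5, C5 and C6, in that sequence around it. Three bonds form: C1-C3, O9-H5 and C6-C5. C5-H5 breaks. C3-O9 drops to a single bond, and C1-C6 drops to a single bond as well.

The drawn structures show what this does to the atoms. C1 carries the amino group, and C6 carries two methyl groups. C5 starts as a methyl carbon on C1 and ends bonded to both C1 and C6, so the product holds a three-membered ring of C1, C5 and C6. C3 ends as the carbon of a hydroxymethyl group on C1, with the former H5 now on O9.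

The saddle point and the minima on both sides of it were optimised at B3LYP-D3(BJ)/def2-SVP in the gas phase. Every other level here is a single point on those geometries. Three questions are open. How high is the barrier at the geometry's own level? What do the other levels give on those geometries? How far does each of them stand from the geometry's own level?

What follows is electronic energy at B3LYP-D3(BJ)/def2-SVP in the gas phase wherever nothing else is named, with each barrier counted from the separated molecules. The step faces a barrier of 52.1 kcal/mol in electronic energy above the separated molecules at B3LYP-D3(BJ)/def2-SVP in the gas phase. Next comes a barrier of 57.6 kcal/mol in electronic energy above the separated molecules at B3LYP/def2-SVP//B3LYP-D3(BJ)/def2-SVP in the gas phase. The calculation then gives a barrier of 57.1 kcal/mol in electronic energy above the separated molecules at M06-2X/def2-TZVP//B3LYP-D3(BJ)/def2-SVP in the gas phase. The remaining level yields a barrier of 56.7 kcal/mol in electronic energy above the separated molecules at ωB97M-V/def2-TZVP//B3LYP-D3(BJ)/def2-SVP in the gas phase.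

Now the shifts, level by level. Set against B3LYP-D3(BJ)/def2-SVP, B3LYP/def2-SVP//B3LYP-D3(BJ)/def2-SVP raises the barrier, counted from the separated molecules, by 5.5 kcal/mol, both in electronic energy in the gas phase. Next, set against B3LYP-D3(BJ)/def2-SVP, M06-2X/def2-TZVP//B3LYP-D3(BJ)/def2-SVP raises the barrier, counted from the separated molecules, by 5.0 kcal/mol, both in electronic energy in the gas phase. Then, set against B3LYP-D3(BJ)/def2-SVP, ωB97M-V/def2-TZVP//B3LYP-D3(BJ)/def2-SVP raises the barrier, counted from the separated molecules, by 4.6 kcal/mol, both in electronic energy in the gas phase.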